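In `C[C:4](=[O:6])[N-:9][N+:2]#[C:5]c1cccc(C#N)c1>>C[c:4]1[o:6][c:5](-c2cccc(C#N)c2)[n:2][n:9]1`, C5-O6 has to be made, but what becomes of C5-N2, N9-C4 and C4-O6, and how high is the barrier?

The step drawn here, read from left to right, is a ring closure of an N-acyl nitrile imine to a 1,3,4-oxadiazole.

Let us read the reactant along its chain. At one end, a methyl group stands on C4. C4 carries a double bond to O6 and a single bond to N9. N9 bears a formal negative charge and is joined to N2, which bears a formal positive charge. N2 is tied to C5 by a triple bond. C5 carries a benzene ring, and that ring has a cyano group meta to C5. Apart from the benzene ring, the reactant is an open chain, and between O6 and C5 it runs through C4, N9 and N2.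

Now the changes. O6 bonds to C5: C5-O6 is the one new bond, and it closes the chain into a ring. No bond breaks in this step, and no atom enters or leaves, so reactant and product are isomers. The other three bonds change in order, read from the product written with localised double bonds. C4-O6 drops to a single bond. N9-C4 rises to a double bond. C5-N2 drops from a triple bond to a double bond.

The product is a neutral five-membered ring of O6, C4, N9, N2 and C5, with the formal charges gone. C4 now bears the methyl group and a ring oxygen, and C5 bears the cyano-substituted benzene ring and that same oxygen.

Gas phase, electronic energies, barriers from the reactant at its lowest located minimum; the geometries come from B3LYP-D3(BJ)/def2-SVP. The barrier of this step: 6.8 kcal/mol at B3LYP/def2-SVP; 5.7 kcal/mol at B3LYP-D3(BJ)/def2-SVP; the move, -1.1 kcal/mol. Of its class 97 steps are computed alike: for them that move has a median of -1.1 kcal/mol, and eight of ten lie between -1.2 kcal/mol and -0.8 kcal/mol: this step lies inside that span. In eight of ten or more of these steps the class's median, added to the barrier at B3LYP/def2-SVP, gave the barrier at B3LYP-D3(BJ)/def2-SVP to within 0.3 kcal/mol: on a next step of the class computed alike allow for that much. For this step too the sum came within the allowance: 5.7 kcal/mol, 0.0 kcal/mol from its barrier at B3LYP-D3(BJ)/def2-SVP; taken as it is, the barrier at B3LYP/def2-SVP misses that at B3LYP-D3(BJ)/def2-SVP by 1.1 kcal/mol; this step is itself among the 97 steps counted.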